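`N[C@@H:1](CO)[C:4]#[N:2]`

Look at C1 in `[N:2]#[C:4][C@@H:1](N)CO` first: it is a stereocentre with four different things on it, namely an amino group, a hydroxymethyl group, a hydrogen and the cyano group, whose carbon C4 is the atom bonded to C1 and whose nitrogen N2 sits at the far end, with nothing on it but its triple bond to C4. The step as drawn is `N[C@@H:1](CO)[C:4]#[N:2]>>N[C@@H:1](CO)[N+:2]#[C-:4]`. The bonds that change in this step: a carbon-nitrogen bond forms and a carbon-carbon bond breaks; the members of its class, steps that start from one molecule, drawn from two public data sets and recomputed here, share this pattern. For the class it counts which bonds change and which of them share an atom, nothing else in the molecule; no member has more than 10 non-hydrogen atoms. My reading of the starting molecule: a nitrile on a three-carbon chain, with a free amine and a primary alcohol. No formal charge appears anywhere in it. Three atoms react: C1, C4 and N2. C1-C4 breaks and C1-N2 forms, and the two bonds share C1, while their other ends, C4 and N2, are the two atoms of one cyano unit bonded to each other. One molecule goes in and one comes out, with the same atoms, which makes this an isomerisation. The product is an isocyanide: N2 now bears C1 and C4 and carries a formal plus charge, and C4 is the terminal atom, bonded to N2 alone, with a formal minus charge. Barriers from the minimum at the reactant end of the path, in electronic energy, in the gas phase, on geometries optimised at B3LYP-D3(BJ)/def2-SVP. This step's barrier reads 50.5 kcal/mol at M06-2X/def2-TZVP and 49.1 kcal/mol at ωB97M-V/def2-TZVP, a move by -1.4 kcal/mol. Its class, 297 steps computed alike, has a median of -0.6 kcal/mol for that change, with eight of ten from -1.4 kcal/mol to +2.3 kcal/mol: this step lies at the lower edge of that span. A median move of -0.6 kcal/mol is less than the scatter around it: the allowance counts for more than the median; for a next step computed alike expect the barrier at ωB97M-V/def2-TZVP within 2.9 kcal/mol of its barrier at M06-2X/def2-TZVP plus the class's median: in the class itself that held for eight of ten or more of the steps. If nothing is added, this step's barrier at M06-2X/def2-TZVP is 1.4 kcal/mol off the one at ωB97M-V/def2-TZVP; the sum with the median, 49.9 kcal/mol, is 0.8 kcal/mol off, within the allowance. This step is one of the 297 steps counted.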